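`C[CH:5]=[N+:3]=[N-:2].COC(=O)[C:4]1=[CH:9]C(=O)C=CC1=O`

Which bonds have to be made and which broken, and where do C5, C4, N2 and C9 stand? Read them off the reaction as drawn: `C[CH:5]=[N+:3]=[N-:2].COC(=O)[C:4]1=[CH:9]C(=O)C=CC1=O>>COC(=O)[C@@:4]12C(=O)C=CC(=O)[C@@H:9]1[N:2]=[N:3][C@H:5]2C`. The step drawn here, read from left to right, is a 1,3-dipolar cycloaddition of a diazo compound to an alkene.

What are the two molecules on the left? One is diazoethane. Its C5 carries a methyl group and one hydrogen, and it is double-bonded to N3, which bears the formal positive charge; N3 is bonded in turn to N2, which bears the formal negative charge. The other is a quinone, a six-membered ring of carbon atoms with two ketone groups opposite each other. You will find a methyl ester group on its C4 and one hydrogen on its C9, and C4-C9 is a ring double bond.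

Now, what changes? You have two new bonds: C5-C4 forms and N2-C9 forms. C5-N3 drops to a single bond, and so does C4-C9. What is lost outright? No atom leaves its partner, and both molecules end up in one.

What stands on the right, then? You have a single molecule with two fused rings. The new five-membered ring runs through C4, C9, N2, N3 and C5, and it shares C4-C9 with the six-membered ring. N2 and N3 carry no formal charge, and a double bond links them. C4 carries the ester group, C9 its hydrogen, and C5 its methyl group and hydrogen. The product is drawn with a defined configuration at each of C4, C9 and C5.

Each reaction energy is taken between the separate, relaxed molecules of the two sides; all energies are electronic energies in the gas phase; one set of geometries, optimised at B3LYP-D3(BJ)/def2-SVP, serves both levels. The reaction energy of this step is -32.1 kcal/mol at M06-2X/def2-TZVP, -37.1 kcal/mol at ωB97M-V/def2-TZVP: the reaction energy shifts by -5.0 kcal/mol. Over 719 counted steps of this class, the shift has a median of -4.3 kcal/mol, eight of ten from -4.9 kcal/mol to -3.6 kcal/mol; among those counted, this step lies under that span. Given a further step of the class, the reaction energy at ωB97M-V/def2-TZVP is estimated as the one at M06-2X/def2-TZVP less 4.3 kcal/mol, with a margin of 0.7 kcal/mol, as far as that span reaches from the median; it is the shift's spread that the margin measures: how near either level comes to the true value is another matter. Worked on this step, -32.1 kcal/mol less 4.3 kcal/mol makes -36.4 kcal/mol, against -37.1 kcal/mol at ωB97M-V/def2-TZVP, 0.7 kcal/mol away, inside the margin; a step beyond the span's end nearer the median can still lie inside the margin, which is the span's longer side.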